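`C[C:6]1(C)[O:7][CH:2]=[C:9]1C1CCC1>>C[C:6](C)=[C:9](C1CCC1)[CH:2]=[O:7]`

`CCC(=O)[C:9]1=[CH:2][O:7][C:6]1(C)C>>CCC(=O)[C:9]([CH:2]=[O:7])=[C:6](C)C`

Taken from left to right as drawn, the one reaction is a four-electron ring opening of a 2H-oxete and so is the other.

The one change between the two structures is the group on C9: the cyclobutyl member bears a cyclobutyl ring there, bonded through one of its ring carbons, and the propanoyl member bears a propanoyl group, bonded through its carbonyl carbon. On the left-hand side of each reaction stands a four-membered ring of one oxygen and three carbons. Around that ring, C6, which bears two methyl groups, is bonded to O7, O7 to C2, C2 by a double bond to C9, and C9 to C6. On the right-hand side the ring is gone and an open chain stands in its place. In both members O7-C6 breaks, and no bond forms between atoms that are unbonded on the left-hand side. O7-C2 rises to a double bond, and C2 is an aldehyde carbon on the right-hand side. C9-C6 rises to a double bond, and C2-C9 drops to a single bond. The changed group is attached directly to C9 on each side: it stands on an atom whose bonds change, next to C2 and C6.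

Lower means further towards the negative; at 1.0 kcal/mol or less apart, two reaction energies are too close to call; neither the kind of energy nor the medium changes: each number is an electronic reaction energy in the gas phase; both reaction energies are defined alike: the difference between the reactant and the product, each at its lowest located minimum, with the left-hand side subtracted; structures are not part of the comparison: reactants and products are those optimised at B3LYP-D3(BJ)/def2-SVP for both levels.

At B3LYP-D3(BJ)/def2-SVP the cyclobutyl member shows a reaction energy of -20.9 kcal/mol, the propanoyl member one of -16.0 kcal/mol; the cyclobutyl member's reaction energy is the lower of the two, by 4.9 kcal/mol.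

The reaction energies at B3LYP-D3(BJ)/def2-TZVP are -21.4 kcal/mol (the cyclobutyl member) and -16.6 kcal/mol (the propanoyl member), so that the cyclobutyl member lies 4.8 kcal/mol lower.

Run the propanoyl member's reaction forwards and the cyclobutyl member's backwards, on paper: the energy of that exchange is the propanoyl member's reaction energy less the cyclobutyl member's.

Between B3LYP-D3(BJ)/def2-SVP and B3LYP-D3(BJ)/def2-TZVP the shifts in reaction energy are -0.5 kcal/mol for the cyclobutyl member, -0.6 kcal/mol for the propanoyl member; the difference between the two changes by 0.1 kcal/mol, from +4.9 kcal/mol to +4.8 kcal/mol.

In this class, where 368 pairs of 264 reactions are counted, the median sizes are 0.9 kcal/mol for the shift of a reaction energy and 0.6 kcal/mol for the change of a difference; in eight pairs out of ten the change stays at 1.2 kcal/mol or less; for the 303 pairs that can be ranked at B3LYP-D3(BJ)/def2-SVP, the ranking at B3LYP-D3(BJ)/def2-TZVP is the same in 286, reversed in none and too close to call in 17; this pair is part of that count.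

If the pair is a new one of this class, the difference at B3LYP-D3(BJ)/def2-SVP serves as the estimate at B3LYP-D3(BJ)/def2-TZVP, to within 1.2 kcal/mol eight times out of ten; of the 303 ranked pairs the ranking survives in 286; for a single reaction energy the median shift is 0.9 kcal/mol, above the difference's 0.6 kcal/mol yet under two times that; what is measured is the change of level, not the error of either level.

This pair's own difference changes by 0.1 kcal/mol between the two settings, within the rule's 1.2 kcal/mol; the cyclobutyl member stays the lower member, at B3LYP-D3(BJ)/def2-SVP and at B3LYP-D3(BJ)/def2-TZVP.

How often such an estimate holds was counted on some computed cases of the class; for further cases it may hold less often.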